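What barrier and what transition state does the step `CC[CH:9]=[N+:6]=[N-:4].CCS[CH:8]=[CH2:3]>>CCS[C@H:8]1[N:4]=[N:6][C@@H:9](CC)[CH2:3]1` have?

The forecaster could see the structures, the bonds that change, the level and the medium, and it could see no number of the calculation. As drawn, from left to right, this step is a 1,3-dipolar cycloaddition of a diazo compound to an alkene. Partner A is `CC[CH:9]=[N+:6]=[N-:4]`, which bears N4, N6 and C9, and partner B is `[CH2:3]=[CH:8]SCC`, which bears C3 and C8.

The drawing can be read directly. C9 carries an ethyl group and is joined to N6, and N6 is joined to the terminal nitrogen N4. In partner B, C3 is the terminal methylene carbon and C8 carries the ethylthio group through sulfur. Two bonds form, C9-C3 and N4-C8. C3-C8 drops to a single bond. C9-N6 also drops to a single bond. The atoms C3, C8, N4, N6 and C9 make up the five-membered ring of the product, in which N4 and N6 are joined by a double bond.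

The forecaster reasoned that the sulfur lone pair would push density onto C3. That would make C3 the nucleophilic end of the alkene. It mistook C9 for the electrophilic end of the dipole, though in a diazo compound the carbon is the nucleophilic end. The forecaster argued that the alkyl group on C9 would leave its large orbital coefficient in place. On that view, C8 should then accept the weaker nitrogen terminus. C9-C3 should be the shorter forming bond at the transition state, and N4-C8 should be considerably longer.

For the barrier, the forecaster thought that a reactive alkyl diazo compound would meet a less than ideal partner in an electron-rich alkene. It reasoned that the sulfur would raise the filled orbital of the alkene, so that the inverse pairing would work moderately well. The forecaster assumed that bending the linear diazo unit would cost energy. Loss of entropy should add to that cost. It guessed a barrier from these considerations. The forecaster reasoned that turning two pi bonds into two sigma bonds would release a great deal of energy. It expected an early transition state from this, with both new bonds still long.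

The optimised transition state has C9-C3 at 2.18 Å at the transition state; the forecast of 2.20 Å for C9-C3 was 0.02 Å too long, which counts as a hit. The same structure has N4-C8 at 2.40 Å; the forecast of 2.45 Å for N4-C8 was 0.05 Å too long, which counts as a hit. The closed ring then has C9-C3 at 1.54 Å at the product end of the path and N4-C8 at 1.49 Å.

By bond order is meant the Wiberg bond order in the IAO basis, by charge the IAO charge, at B3LYP-D3(BJ)/def2-SVP. The bond order of C9-C3 at the transition state, 0.37, is larger than that of N4-C8, 0.26. Among the bonds already present stand a C9-N6 bond order of 1.28 at the transition state, a C3-C8 bond order of 1.57 and an N6-N4 bond order of 2.27. C9-C3 stands at 38% of its change in bond order, while N4-C8 stands at 27% of its change in bond order. On average the two forming bonds stand at 33% of their change in bond order. The blind forecast that the transition state would be early holds: this is an early transition state. Along the path the bonds change in one stage. Charge passes between the partners: partner A has given up 0.09 e of charge at the transition state, and partner B has taken up 0.09 e of charge at the transition state.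

For the energies, the setting, unless another is named: enthalpy, ωB97M-V/def2-TZVP//B3LYP-D3(BJ)/def2-SVP, the gas phase, with a barrier measured from the separated molecules. Among the frontier orbitals, the gap from the HOMO of partner A to the LUMO of partner B at B3LYP-D3(BJ)/def2-SVP, 5.7 eV, is larger than the gap from the HOMO of partner B to the LUMO of partner A at B3LYP-D3(BJ)/def2-SVP, 4.6 eV. Bringing the partners into their shapes at the saddle point has a price: the electronic distortion energy of partner A at B3LYP-D3(BJ)/def2-SVP in the gas phase, 17.3 kcal/mol, is larger than that of partner B, 7.6 kcal/mol. The 17.3 kcal/mol of electronic energy to distort partner A, the 7.6 kcal/mol of electronic energy to distort partner B and the electronic interaction energy of -17.3 kcal/mol between them add up to the barrier of 7.6 kcal/mol in electronic energy above the separated molecules at B3LYP-D3(BJ)/def2-SVP in the gas phase. The step as a whole comes with a -37.4 kcal/mol reaction energy at ωB97M-V/def2-TZVP//B3LYP-D3(BJ)/def2-SVP in the gas phase, in enthalpy, between the separate, relaxed molecules of the two sides. The height asked for at the start is a barrier of 13.1 kcal/mol at ωB97M-V/def2-TZVP//B3LYP-D3(BJ)/def2-SVP in the gas phase, in enthalpy, above the separated molecules; the blind forecast of 15.0 kcal/mol for the barrier in enthalpy above the separated molecules at ωB97M-V/def2-TZVP//B3LYP-D3(BJ)/def2-SVP in the gas phase was 1.9 kcal/mol too high, which counts as a hit.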